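`[F:6][C:3][F:7].COc1ccc(C(C)(C)[C:4]#[CH:5])cc1`

Take the bonds C3-C5 and C3-C4 in `[F:6][C:3][F:7].COc1ccc(C(C)(C)[C:4]#[CH:5])cc1>>COc1ccc(C(C)(C)[C:4]2=[CH:5][C@:3]2([F:6])[F:7])cc1`: you will find neither on the left and both on the right, and no bond has to be broken outright. As drawn, from left to right, this step is an addition of a singlet carbene to an alkyne (a cyclopropene forms).

What do you have on the left? One molecule, `[F:6][C:3][F:7]`, is difluorocarbene. Look at C3: it carries F6 and F7 and nothing else, two bonds in all, with no charge drawn on any atom. The other molecule, `[CH:5]#[C:4]C(C)(C)c1ccc(OC)cc1`, is a terminal alkyne, and its triple bond runs between C4 and C5.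

What sits at those two atoms? C5 is the open end of the alkyne and bears one hydrogen. C4 bears a carbon that has no label. That unlabelled carbon is quaternary: besides C4, it carries two methyl groups and a benzene ring. The ring has a methoxy group at the position opposite that carbon. You can now see that the two alkyne carbons differ as drawn, one with a hydrogen and one with a quaternary carbon.

Where does C3 attach, then? It attaches to both of them, to C5 at the hydrogen end and to C4 at the substituted end. And the triple bond? C5-C4 is drawn as a double bond on the right.

What is new in the product? A three-membered ring of C3, C4 and C5 has appeared, and C3 now bears its two fluorines as a ring atom. No drawn bond changes at the benzene ring, the methoxy group or the two methyl groups.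

Both barriers are electronic energies in the gas phase, counted from the separated molecules, on geometries from B3LYP-D3(BJ)/def2-SVP. The barrier of this step: 5.8 kcal/mol at B3LYP-D3(BJ)/def2-SVP; 12.3 kcal/mol at ωB97M-V/def2-TZVP; the move, +6.5 kcal/mol. For that change the class's median is +6.7 kcal/mol over 30 steps computed alike; eight of ten lie between +5.7 kcal/mol and +7.3 kcal/mol; this step lies inside that span. For a next step of this class computed alike: add the class's median to the barrier at B3LYP-D3(BJ)/def2-SVP and allow for 1.0 kcal/mol: in eight of ten or more of these steps the sum lay that near the barrier at ωB97M-V/def2-TZVP. This step's own sum, 12.5 kcal/mol, misses its barrier at ωB97M-V/def2-TZVP by 0.2 kcal/mol: within the allowance; without the median added the miss is 6.5 kcal/mol; this step is one of the 30 steps counted.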